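Start with what sits at the reacting atoms in `C=CC[N+:3](=[CH2:4])[O-:8].O=C[CH:9]=[CH2:5]>>C=CC[N:3]1[CH2:4][C@@H:9](C=O)[CH2:5][O:8]1`. As drawn, from left to right, this step is a 1,3-dipolar cycloaddition of a nitrone to an alkene.

The nitrone `C=CC[N+:3](=[CH2:4])[O-:8]` offers a three-atom unit of C4, N3 and O8. C4 is a bare methylene end, double-bonded to N3. N3 carries the formal plus charge and an allyl group, attached through that group's methylene carbon. O8 carries the formal minus charge and has N3 as its one neighbour. The alkene `O=C[CH:9]=[CH2:5]` has two different ends: C9 bears one hydrogen and the formyl group, and C5 is a bare methylene end. The labels pair the ends up, with C4 joined to the formyl-bearing C9 and O8 joined to the methylene C5. Two bonds form, C4-C9 and O8-C5. C4-N3 drops to a single bond, and so does C9-C5. At the saddle point the reacting atoms form a ring of five atoms, exo, with the formyl group s-trans. New in the product is a saturated five-membered ring that contains the N3-O8 bond; N3 and O8 are formally neutral, and C9 is now a stereocentre bearing hydrogen and the formyl group.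

Both barriers count from the separated molecules, at B3LYP-D3(BJ)/def2-SVP, with geometries and harmonic frequencies of that level, as ideal gases at 298.15 K and 1 atm each; in this class two molecules meet at the saddle point. To reach a free energy of activation the electronic barrier is corrected for zero-point energy, for thermal enthalpy and, through minus the temperature times its change, for entropy. +14.3 kcal/mol: that is the correction of this step, whose barrier is 3.1 kcal/mol in electronic energy and 17.4 kcal/mol in free energy. By itself the entropy term is +13.3 kcal/mol: two molecules that moved freely are one unit at the saddle point, and that motion is now vibration. Over 318 counted steps of the class: a median correction of +14.6 kcal/mol, +13.6 kcal/mol to +15.5 kcal/mol for four in five; this step's correction lies inside that range. With only the electronic barrier of a further step in hand: add 14.6 kcal/mol, keep 1.0 kcal/mol as margin; at least four of five counted steps lay inside. This step's own sum, 17.7 kcal/mol, misses the computed 17.4 kcal/mol by 0.3 kcal/mol: inside the margin.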